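`Cc1ccc([C:7]#[N+:6][C-:8](C)[CH:5]=[CH2:3])cc1`

The reacting atoms form an open chain. C7 carries a para-tolyl group and is triply bonded to N6, which bears the formal positive charge. N6 is bonded in turn to C8, which bears the formal negative charge and a methyl group. C8 also carries a vinyl group, made of C5 and the methylene end C3.

The step as drawn is `Cc1ccc([C:7]#[N+:6][C-:8](C)[CH:5]=[CH2:3])cc1>>Cc1ccc([C:7]2=[N:6][C:8](C)=[CH:5][CH2:3]2)cc1`.

As drawn, from left to right, this step is a 1,5-electrocyclisation of a C-vinyl nitrile ylide.

Which bonds have to change? C7 and C3 are the two ends of the chain, and C7-C3 forms in this step. C8-C5 rises to a double bond, C7-N6 drops from a triple to a double bond, and C5-C3 drops to a single bond. The ring of the product holds five atoms.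

How high is the climb to the saddle point between these two structures? And how far does that number move with the kind of energy, the level and the medium?

Unless something else is named, barriers are counted from the reactant at its lowest located minimum and given in electronic energy, in the gas phase, at ωB97M-V/def2-TZVP//B3LYP-D3(BJ)/def2-SVP. Counted in this way, the ring closure has a barrier of 8.1 kcal/mol at ωB97M-V/def2-TZVP//B3LYP-D3(BJ)/def2-SVP in the gas phase, in electronic energy, above the reactant at its lowest located minimum.

What becomes of the number when the bare electronic energy gives way to other kinds of energy? With zero-point energy included, the same saddle point shows a barrier of 7.8 kcal/mol at ωB97M-V/def2-TZVP//B3LYP-D3(BJ)/def2-SVP in the gas phase, in electronic energy with zero-point energy, above the reactant at its lowest located minimum. Enthalpy brings a barrier of 7.1 kcal/mol at ωB97M-V/def2-TZVP//B3LYP-D3(BJ)/def2-SVP in the gas phase, in enthalpy, above the reactant at its lowest located minimum. The harmonic free energy comes to a barrier of 9.7 kcal/mol at ωB97M-V/def2-TZVP//B3LYP-D3(BJ)/def2-SVP in the gas phase, in free energy (harmonic, 1 atm), above the reactant at its lowest located minimum. Treating the low modes after Grimme, the step has a barrier of 8.9 kcal/mol at ωB97M-V/def2-TZVP//B3LYP-D3(BJ)/def2-SVP in the gas phase, in free energy (low modes after Grimme, 1 atm), above the reactant at its lowest located minimum.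

A free energy also carries a standard state. The standard state of a free energy for a dissolved species is the reference concentration at which that species is taken to be present. On the molar scale, the harmonic treatment gives a barrier of 9.7 kcal/mol at ωB97M-V/def2-TZVP//B3LYP-D3(BJ)/def2-SVP in the gas phase, in free energy (harmonic, 1 M), above the reactant at its lowest located minimum. The treatment of the low modes then gives a barrier of 8.9 kcal/mol at ωB97M-V/def2-TZVP//B3LYP-D3(BJ)/def2-SVP in the gas phase, in free energy (low modes after Grimme, 1 M), above the reactant at its lowest located minimum.

What does the level of theory do when the geometries stay as they are? Keeping the structures of the saddle point and of the minima on both sides as B3LYP-D3(BJ)/def2-SVP gave them, the barrier in electronic energy above the reactant at its lowest located minimum in the gas phase is 10.2 kcal/mol at B3LYP-D3(BJ)/def2-SVP, 9.4 kcal/mol at PBE0-D3(BJ)/def2-SVP, 9.6 kcal/mol at ωB97X-D/6-311+G(d,p) and 8.1 kcal/mol at ωB97M-V/def2-TZVP. Taken one at a time, set against B3LYP-D3(BJ)/def2-SVP, PBE0-D3(BJ)/def2-SVP//B3LYP-D3(BJ)/def2-SVP moves the barrier, counted from the reactant at its lowest located minimum, by 0.8 kcal/mol: the two values count as about the same; both barriers are in electronic energy in the gas phase. Likewise, set against B3LYP-D3(BJ)/def2-SVP, ωB97X-D/6-311+G(d,p)//B3LYP-D3(BJ)/def2-SVP moves the barrier, counted from the reactant at its lowest located minimum, by 0.6 kcal/mol: the two values count as about the same; both barriers are in electronic energy in the gas phase.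

What remains is the medium around the molecule. First, at B3LYP-D3(BJ)/def2-SVP, in electronic energy, a conductor-like polarizable continuum model of acetonitrile in place of the gas phase moves the barrier, counted from the reactant at its lowest located minimum, by 0.1 kcal/mol: the two values count as about the same. Next, at B3LYP-D3(BJ)/def2-SVP, in electronic energy, the SMD (solvation model based on density) continuum model of acetonitrile in place of the gas phase moves the barrier, counted from the reactant at its lowest located minimum, by 0.1 kcal/mol: the two values count as about the same. Third, at B3LYP-D3(BJ)/def2-SVP, in electronic energy, a conductor-like polarizable continuum model of toluene in place of the gas phase moves the barrier, counted from the reactant at its lowest located minimum, by 0.1 kcal/mol: the two values count as about the same. Lastly, at B3LYP-D3(BJ)/def2-SVP, in electronic energy, the SMD (solvation model based on density) continuum model of toluene in place of the gas phase moves the barrier, counted from the reactant at its lowest located minimum, by 0.6 kcal/mol: the two values count as about the same.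

Where does the step lead, once the ring has closed? The step has a reaction energy of -45.1 kcal/mol at B3LYP-D3(BJ)/def2-SVP in the gas phase, in electronic energy, between the minima at the two ends of the path. The ring closure has a reaction energy of -53.0 kcal/mol at ωB97M-V/def2-TZVP//B3LYP-D3(BJ)/def2-SVP in the gas phase, in electronic energy, between the minima at the two ends of the path.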